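`C/[N+:6]([CH2-:8])=[CH:9]\C#N.N#CC[CH:1]=[CH2:3]`

C9-C3 and C8-C1 are the two bonds that have to be made, and no atom has to leave a partner altogether: `C/[N+:6]([CH2-:8])=[CH:9]\C#N.N#CC[CH:1]=[CH2:3]>>C[N:6]1[CH2:8][C@@H:1](CC#N)[CH2:3][C@H:9]1C#N`. As drawn, from left to right, this step is a 1,3-dipolar cycloaddition of an azomethine ylide to an alkene.

What is the ylide on the left? In `C/[N+:6]([CH2-:8])=[CH:9]\C#N`, N6 bears a methyl group and a formal positive charge. It is singly bonded to C8, a methylene carbon with a formal negative charge, and doubly bonded to C9, which carries one hydrogen and a cyano group.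

What is its partner? In `N#CC[CH:1]=[CH2:3]`, a double bond joins C1 and C3. C3 is the terminal methylene carbon, and C1 carries one hydrogen and a cyanomethyl group.

What stands on the right? The product `C[N:6]1[CH2:8][C@@H:1](CC#N)[CH2:3][C@H:9]1C#N` is a single molecule with a ring of five atoms: N6, C8, C1, C3 and C9. N6 has three single bonds, to its methyl group, to C8 and to C9, and neither N6 nor C8 has a formal charge.

What has become of the alkene carbons? C3-C1 drops to a single bond, and C3 is a ring methylene carbon between C1 and C9. C1 and C9 are both drawn with a defined configuration.

The geometries come from B3LYP-D3(BJ)/def2-SVP and stay the same at both levels; each reaction energy is taken between the separate, relaxed molecules of the two sides; the energies are electronic, in the gas phase. This step's reaction energy is -51.2 kcal/mol at B3LYP/def2-SVP and -58.7 kcal/mol at B3LYP-D3(BJ)/def2-SVP: the reaction energy shifts by -7.5 kcal/mol. For this class (449 counted steps), the shift has its median at -8.0 kcal/mol; -9.3 kcal/mol to -6.5 kcal/mol holds eight of ten; this step is among those counted and lies inside that span. As to a further step of the class, its reaction energy at B3LYP/def2-SVP less 8.0 kcal/mol stands for the one at B3LYP-D3(BJ)/def2-SVP; the margin is 1.5 kcal/mol, that span's farthest reach from its median; what the margin covers is the shift's spread among the counted steps, not the error of either level. For this step the rule yields -51.2 kcal/mol less 8.0 kcal/mol, that is -59.2 kcal/mol, where B3LYP-D3(BJ)/def2-SVP gives -58.7 kcal/mol, 0.5 kcal/mol away, inside the margin.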